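`C[Se@@:2]([CH2:9][C:8](c1ncco1)=[CH2:7])=[O:5]`

Selenium in the reactant carries a methyl group, an oxygen O5 and the methylene carbon C9. Next to C9 stands C8, which bears an oxazole ring and a double bond to the terminal methylene carbon C7. Drawn with labels, the step is `C[Se@@:2]([CH2:9][C:8](c1ncco1)=[CH2:7])=[O:5]>>C[Se:2][O:5][CH2:7][C:8](c1ncco1)=[CH2:9]`. On the right, O5 links Se2 to C7, and C9 has become the terminal methylene of the alkene. Reading the two sides against each other, C7-O5 forms and C9-Se2 breaks. Se2-O5 drops to a single bond, C7-C8 drops to a single bond and C8-C9 rises to a double bond. At the transition state the reacting atoms form a ring of five atoms.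

As drawn, from left to right, this step is a [2,3]-sigmatropic rearrangement of an allylic sulfoxide or selenoxide (the Mislow-Evans type).

From these structures one would expect the oxazole ring on C8 to matter only mildly and the methyl group on selenium to stay a spectator. The forecaster reasoned that the ring could spread the partial positive charge building on the allyl unit at the transition state, which should trim the barrier slightly, but that premise is mistaken, since such a charge lies on the end carbons C7 and C9 and cannot spread into a ring on the middle carbon C8. The forecaster expected the rearrangement to proceed readily. The forecaster argued that the weak and polarized selenium-oxygen double bond would give way to a strong carbon-oxygen single bond, so the rearrangement should be decidedly downhill. The forecaster thought that the ring would stay conjugated with the alkene on both sides and that no loss of alkene substitution would offset the gain.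

Energies are given in electronic energy at ωB97M-V/def2-TZVP//B3LYP-D3(BJ)/def2-SVP in the gas phase, unless something else is named, and a barrier is counted from the reactant at its lowest located minimum. For the climb to the saddle point, the calculation arrives at a barrier in electronic energy above the reactant at its lowest located minimum at ωB97M-V/def2-TZVP//B3LYP-D3(BJ)/def2-SVP in the gas phase that comes to 16.4 kcal/mol. The blind forecast of 14.0 kcal/mol for the barrier in electronic energy above the reactant at its lowest located minimum at ωB97M-V/def2-TZVP//B3LYP-D3(BJ)/def2-SVP in the gas phase was 2.4 kcal/mol too low.

Other methods can be put to the same structures. With the saddle point and the minima on both sides kept as optimised at B3LYP-D3(BJ)/def2-SVP, the barrier in electronic energy above the reactant at its lowest located minimum in the gas phase comes to 9.2 kcal/mol at B3LYP-D3(BJ)/def2-SVP, 13.2 kcal/mol at M06-2X/6-31G(d), 11.2 kcal/mol at PBE0-D3(BJ)/def2-SVP, 17.8 kcal/mol at ωB97X-D/def2-TZVP and 16.4 kcal/mol at ωB97M-V/def2-TZVP. Counted as a shift, going from B3LYP-D3(BJ)/def2-SVP to PBE0-D3(BJ)/def2-SVP//B3LYP-D3(BJ)/def2-SVP, in electronic energy in the gas phase, raises the barrier, counted from the reactant at its lowest located minimum, by 2.0 kcal/mol. In the same comparison, going from B3LYP-D3(BJ)/def2-SVP to M06-2X/6-31G(d)//B3LYP-D3(BJ)/def2-SVP, in electronic energy in the gas phase, raises the barrier, counted from the reactant at its lowest located minimum, by 4.0 kcal/mol. Going from B3LYP-D3(BJ)/def2-SVP to ωB97X-D/def2-TZVP//B3LYP-D3(BJ)/def2-SVP, in electronic energy in the gas phase, raises the barrier, counted from the reactant at its lowest located minimum, by 8.6 kcal/mol.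

Solvent enters last, with four continuum treatments. For the first pair, going from the gas phase to a conductor-like polarizable continuum model of acetonitrile at B3LYP-D3(BJ)/def2-SVP, in electronic energy, raises the barrier, counted from the reactant at its lowest located minimum, by 1.9 kcal/mol, and going from the gas phase to the SMD (solvation model based on density) continuum model of acetonitrile at B3LYP-D3(BJ)/def2-SVP, in electronic energy, raises the barrier, counted from the reactant at its lowest located minimum, by 1.2 kcal/mol. For the second pair, going from the gas phase to a conductor-like polarizable continuum model of toluene at B3LYP-D3(BJ)/def2-SVP, in electronic energy, raises the barrier, counted from the reactant at its lowest located minimum, by 1.1 kcal/mol, while going from the gas phase to the SMD (solvation model based on density) continuum model of toluene at B3LYP-D3(BJ)/def2-SVP, in electronic energy, moves the barrier, counted from the reactant at its lowest located minimum, by 0.7 kcal/mol, which counts as about the same.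

The step ends at `C=C(CO[Se]C)c1ncco1`. The path closes with a -11.9 kcal/mol reaction energy in electronic energy between the minima at the two ends of the path at ωB97M-V/def2-TZVP//B3LYP-D3(BJ)/def2-SVP in the gas phase. The same two minima show a -16.0 kcal/mol reaction energy in electronic energy between the minima at the two ends of the path at B3LYP-D3(BJ)/def2-SVP in the gas phase. The two sides come to a -12.0 kcal/mol reaction energy in electronic energy between the separate, relaxed molecules of the two sides at ωB97M-V/def2-TZVP//B3LYP-D3(BJ)/def2-SVP in the gas phase. The blind forecast of -12.0 kcal/mol for the reaction energy in electronic energy between the separate, relaxed molecules of the two sides at ωB97M-V/def2-TZVP//B3LYP-D3(BJ)/def2-SVP in the gas phase was exactly right, which counts as a hit.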